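Faced with `[CH3:1][OH:8].C[C:5](CCC#N)=[O:9]>>[CH2:1]=[O:8].C[C@H:5](CCC#N)[OH:9]`, the forecaster pictured two hydrogens migrating through one closed ring in a single motion. As drawn, from left to right, this step is an uncatalysed transfer of two hydrogens from an alcohol to a carbonyl group. Partner A is `[CH3:1][OH:8]`, which bears C1, H8, H1 and O8, and partner B is `C[C:5](=[O:9])CCC#N`, which bears C5 and O9. In partner A, C1 carries H1 and is singly bonded to O8, and O8 carries H8. In partner B, C5 is doubly bonded to O9 and carries a methyl group and a chain of two methylene groups that ends in a cyano group. Two bonds break, H1-C1 and O8-H8, and two bonds form, H1-C5 and H8-O9. C1-O8 rises to a double bond, and C5-O9 drops to a single bond.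

The forecaster reasoned that H1 would travel to C5 as a hydride while H8 would move to O9. The forecaster expected C5 to be a weakly electrophilic target, since no metal or Lewis acid would polarize the carbonyl group. It reasoned that O9 would have to pick up its proton in the same motion. The forecaster judged that the cyano group and the methyl group would change little. The forecaster reasoned that a ring-closed transfer of this kind would be costly in free energy. It expected the ordered ring to add an entropy cost through lost translational and rotational freedom. The forecaster guessed one figure for the barrier above the complex from these costs. The forecaster expected the reaction to be nearly balanced in energy, since formaldehyde would be a poor carbonyl compound and the reduced ketone would partly compensate. It inferred that such balance would leave H1 roughly midway between C1 and C5. The forecaster concluded that the transition state would be central. The forecaster guessed one length for H1-C1 and one for H1-C5 from that midway position.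

The calculation takes up the same questions in turn. What follows is free energy (harmonic, 1 atm) at ωB97M-V/def2-TZVP on geometries from B3LYP-D3(BJ)/def2-SVP in the gas phase wherever nothing else is named, with each barrier counted from the complex of the two partners. The path has a single stage. The two hydrogens cross a barrier of 38.3 kcal/mol in free energy (harmonic, 1 atm) above the complex of the two partners at ωB97M-V/def2-TZVP//B3LYP-D3(BJ)/def2-SVP in the gas phase. The blind forecast of 45.0 kcal/mol for the barrier in free energy (harmonic, 1 atm) above the complex of the two partners at ωB97M-V/def2-TZVP//B3LYP-D3(BJ)/def2-SVP in the gas phase lies 6.7 kcal/mol over the calculated value. Between the two ends of the path stands a reaction energy in free energy (harmonic, 1 atm) between the minima at the two ends of the path at ωB97M-V/def2-TZVP//B3LYP-D3(BJ)/def2-SVP in the gas phase that comes to 7.0 kcal/mol. At this level and between these minima, the reaction lies further uphill than the near balance that the forecaster expected.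

The transition state can be taken apart into its two partners, each bent into the shape it has at the saddle point. The electronic distortion energy of partner A at B3LYP-D3(BJ)/def2-SVP in the gas phase, 49.1 kcal/mol, is larger than that of partner B, 19.3 kcal/mol. Set against that stands an electronic interaction energy of -45.2 kcal/mol between the two distorted partners at the transition state at B3LYP-D3(BJ)/def2-SVP in the gas phase. Which orbitals face each other across the two partners? The gap from the HOMO of partner A to the LUMO of partner B at B3LYP-D3(BJ)/def2-SVP, 6.4 eV, is smaller than the gap from the HOMO of partner B to the LUMO of partner A at B3LYP-D3(BJ)/def2-SVP, 8.8 eV. Charge and bond order describe the same saddle point. Bond orders are Wiberg bond orders in the IAO basis and charges are IAO charges, at B3LYP-D3(BJ)/def2-SVP. Across the pair, partner A has given up 0.21 e of charge at the transition state, and partner B has taken up 0.21 e of charge at the transition state.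

The geometry starts at H1, where the path opens with H1-C1 at 1.11 Å at the reactant end of the path. The optimised structure has H1-C1 at 1.36 Å at the transition state. The forecast of 1.35 Å for H1-C1 is 0.01 Å shorter than the calculated value and counts as a hit. On the other side of H1, the product end of the path has H1-C5 at 1.11 Å at the product end of the path, and the saddle point has H1-C5 at 1.35 Å at the transition state. Regarding this forming bond, the forecast of 1.40 Å for H1-C5 is 0.05 Å longer than the calculated value and counts as a hit. The second hydrogen shows O8-H8 at 1.19 Å and H8-O9 at 1.19 Å.

How far have the bonds come? The bond order of H1-C1 at the transition state, 0.47, and that of O8-H8, 0.43, are about the same. The bond order of H1-C5 at the transition state, 0.46, and that of H8-O9, 0.44, are about the same. The two carbon-oxygen bonds show a bond order of 1.35 for C1-O8 at the transition state and a bond order of 1.28 for C5-O9. On average the four forming and breaking bonds stand at 51% of their change in bond order, and at the transition state, H1-C5, H8-O9, H1-C1 and O8-H8 are about equally far along. The blind forecast that the transition state would be central holds: this is a central transition state.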